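How far along its path does the saddle point of the step `COC(=O)[CH:1]=[N+:5]=[N-:9].C/[N:7]=[CH:3]/CC(F)(F)F>>COC(=O)[C@H:1]1[N:5]=[N:9][N:7](C)[C@@H:3]1CC(F)(F)F` lie, and where does that place it among the steps of its class?

Two bonds have to be made, C1-C3 and N9-N7, and as drawn no bond is broken outright. C1-N5 drops to a single bond, and C3-N7 drops to a single bond. N5 and N9 are drawn with a double bond between them on both sides of the arrow.

As drawn, from left to right, this step is a 1,3-dipolar cycloaddition of a diazo compound to an imine.

The diazo compound supplies a chain of three atoms: C1, N5 and N9. As drawn, N5 carries a formal positive charge and N9 a formal negative charge. C1 bears one hydrogen and the methyl ester group, whose carbonyl carbon is bonded directly to C1. N5 bears no substituent, and N9 is the terminal atom of the chain.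

The imine supplies a unit of two atoms, C3 and N7, joined by its double bond. N7 bears a methyl group. C3 bears one hydrogen and a trifluoroethyl group: the methylene carbon of that group is bonded to C3, and the three fluorine atoms sit on the next carbon along.

The new bonds join the two ends of the chain to the two atoms of the imine unit. C1-C3 forms between the two carbon atoms, and N9-N7 forms between the two nitrogen atoms. The product therefore contains a ring of five atoms, running C1, N5, N9, N7, C3 and back to C1, and it carries no formal charges. N7 now has three single bonds: to N9, to C3 and to its methyl group. C1 is bonded to hydrogen, the ester carbon, N5 and C3. C3 is bonded to hydrogen, the methylene carbon, N7 and C1. Both ring carbons are drawn as stereocentres, and the ester group and the trifluoroethyl group stand on these neighbouring ring atoms.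

A bond's progress is the share made of its change in Wiberg bond order from end to end of the path; the energies, electronic, in the gas phase, at B3LYP-D3(BJ)/def2-SVP, count from the complex of the two partners. The step has a barrier of 28.5 kcal/mol and a reaction energy of -10.1 kcal/mol. At the saddle point C1-C3 measures 2.07 Å (bond order 0.45) and N9-N7 measures 2.08 Å (bond order 0.38). 40%: so far, on the mean, the two forming bonds have come at the saddle point; over 53 steps of the class, computed alike, the median is 37%, and the middle eight tenths run from 33% to 41%: this step lies at the upper edge of that span, within a point of its end. Up to a reaction energy of -14.6 kcal/mol, their median, these steps make up the more downhill half, with saddle points at a median of 34%; the other half at 40%: in this class the bonds have come less far at the saddle points of the more downhill steps; this step is of the less downhill half. Taken class by class, 154 classes computed alike: the classes' saddle points lie at a median of 26% in the third with the most downhill median reaction energies (-108.0 kcal/mol to -35.0 kcal/mol), 39% in the middle third, 51% in the third at the uphill end (-10.0 kcal/mol to +38.3 kcal/mol); this step's class, at -14.6 kcal/mol, belongs to the middle third; for related steps textbooks know this direction, the more downhill the earlier the saddle point, as the Hammond postulate. In 60 of every 100 steps of this step's class the bond that stands in C1-C3's place is further along at the saddle point than the one in N9-N7's, in 0 the other way round; in 40 the two are level or no call can be made; for this step no call can be made. Eight of ten or more of the steps of this step's class keep within 4 points of its median; allow for as much on a next step of the class; less far the more downhill that next step is.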